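`C[Si](C)(C)O[C:4]1=[C:1](C)[CH2:6][O:2][C:7](=O)[CH2:9]1>>C[Si](C)(C)O[C:4]([C:1](C)=[CH2:6])=[CH2:9].O=[C:7]=[O:2]`

`CC(=O)O[C:4]1=[C:1](C)[CH2:6][O:2][C:7](=O)[CH2:9]1>>CC(=O)O[C:4]([C:1](C)=[CH2:6])=[CH2:9].O=[C:7]=[O:2]`

Taken from left to right as drawn, the one reaction is a retro-hetero-Diels-Alder loss of carbon dioxide from a 3,6-dihydro-2-pyranone to a diene and so is the other.

The single change between the two structures is the group on C4: a trimethylsiloxy group in the trimethylsiloxy member, an acetoxy group in the acetoxy member. In the trimethylsiloxy member, the oxygen atom bound to C4 carries a silicon atom with three methyl groups; in the acetoxy member, it carries a carbonyl carbon with one methyl group. The left-hand side of each reaction is one molecule, a six-membered ring of C4, C1, C6, O2, C7 and C9, with a carbonyl oxygen on C7. The right-hand side is two molecules: carbon dioxide, which holds C7 and O2, and an open-chain diene with C9, C4, C1 and C6 in a row. In both members, C9-C7 breaks and C6-O2 breaks. C9-C4 rises to a double bond, C1-C6 rises to a double bond and O2-C7 rises to a double bond. C4-C1 drops to a single bond. The changed group stands on C4 on both sides, an atom whose own bonds change, and on the right-hand side C4 is an inner atom of the diene chain. Of the atoms in the breaking bonds, C9 is next to C4, and C6 is two bonds from C4.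

Right-hand side less left-hand side, taken between the separate, relaxed molecules of the two sides: that is either member's reaction energy; only the level changes; the reaction energies stay electronic and in the gas phase; structures are not part of the comparison: reactants and products are those optimised at B3LYP-D3(BJ)/def2-SVP for both levels; lower means more negative or less positive, and a lower member is named only where the two differ by more than 1.0 kcal/mol.

The reaction energies at B3LYP-D3(BJ)/def2-SVP are 3.0 kcal/mol (the trimethylsiloxy member) and 4.3 kcal/mol (the acetoxy member); the difference comes to 1.3 kcal/mol, and the lower value belongs to the trimethylsiloxy member.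

Taken at B3LYP-D3(BJ)/def2-TZVP, the reaction energy is -3.8 kcal/mol in the trimethylsiloxy member's case and -2.4 kcal/mol in the acetoxy member's; the trimethylsiloxy member's reaction energy is the lower of the two, by 1.4 kcal/mol.

Run the acetoxy member's reaction forwards and the trimethylsiloxy member's backwards, on paper: the energy of that exchange is the acetoxy member's reaction energy less the trimethylsiloxy member's.

From B3LYP-D3(BJ)/def2-SVP to B3LYP-D3(BJ)/def2-TZVP, -6.8 kcal/mol is the shift of the trimethylsiloxy member's reaction energy and -6.7 kcal/mol that of the acetoxy member's: the difference goes from +1.3 kcal/mol to +1.4 kcal/mol, a change of 0.1 kcal/mol.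

From 306 reactions of this class 387 pairs were formed and counted: by size, reaction energies shift by 6.6 kcal/mol in the median and differences change by 0.3 kcal/mol; eight in ten differences change by no more than 0.8 kcal/mol; for the 285 pairs that can be ranked at B3LYP-D3(BJ)/def2-SVP, the ranking at B3LYP-D3(BJ)/def2-TZVP is the same in 259, reversed in none and too close to call in 26; this pair was itself counted.

For one more pair from the class, take the difference as it stands at B3LYP-D3(BJ)/def2-SVP and use that value at B3LYP-D3(BJ)/def2-TZVP: eight pairs out of ten stay within 0.8 kcal/mol; the lower member stays the lower in 259 of 285 pairs that can be ranked; single reaction energies are shifted at least twice as much, 6.6 kcal/mol against 0.3 kcal/mol in the median; agreement between the two settings is counted; the accuracy of either level is a separate matter.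

In this pair the difference changes by 0.1 kcal/mol, within the rule's 0.8 kcal/mol; the ranking is the same both times: the trimethylsiloxy member lies lower at B3LYP-D3(BJ)/def2-SVP and at B3LYP-D3(BJ)/def2-TZVP.

How often such an estimate holds was counted on some computed cases of the class; for further cases it may hold less often.

On the same geometries ωB97M-V/def2-TZVP gives reaction energies of +1.5 kcal/mol for the trimethylsiloxy member and +2.9 kcal/mol for the acetoxy member. Whether the step for the acetoxy member is uphill or downhill therefore depends on the level.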